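In `CN(C)C(=O)[C:2]1=[C:3](Cl)[C:1](=[O:4])[C:5](=[O:7])[O:10]1>>CN(C)C(=O)[C:2]([C:3](Cl)=[C:1]=[O:4])=[O:10].[C-:5]#[O+:7]`, do O10-C5 and C5-C1 have to break, and which bonds are made?

The step drawn here, read from left to right, is a loss of carbon monoxide from a furan-2,3-dione to an alpha-oxoketene.

Yes, O10-C5 and C5-C1 are the two bonds that break, and they are the two bonds that hold C5 in the ring. No new pair of atoms is joined: what is new on the product side lies between atoms that are already bonded. O10-C2 rises to a double bond, C1-C3 rises to a double bond, and C3-C2 drops to a single bond.

Look at the reactant, a single five-membered ring with one oxygen among its members. In that ring, C2 carries the dimethylamide group and is bonded to O10 and, by a double bond, to C3, which carries the chlorine. C1 and C5 are neighbouring carbonyl carbons, C1 with O4 and C5 with O7.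

The open-chain product has a ketone at C2, beside the dimethylamide group, and its ketene unit is made up of C3, C1 and O4. The other product is carbon monoxide, the separate molecule of C5 and O7, drawn with a triple bond, a formal negative charge on C5 and a formal positive charge on O7.

The geometries come from B3LYP-D3(BJ)/def2-SVP and stay the same at both levels; reaction energies are differences between the separate, relaxed molecules of the two sides; all energies are electronic energies in the gas phase.

From B3LYP-D3(BJ)/def2-SVP to B3LYP-D3(BJ)/def2-TZVP this step's reaction energy goes from 23.6 kcal/mol to 16.9 kcal/mol: a shift of -6.7 kcal/mol.

For this class (350 counted steps), the shift has a median of -6.6 kcal/mol, eight of ten from -7.7 kcal/mol to -6.1 kcal/mol; this step is among those counted and lies inside that span.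

On a further step of the class, take 6.6 kcal/mol off the value at B3LYP-D3(BJ)/def2-SVP, and the result estimates that step's reaction energy at B3LYP-D3(BJ)/def2-TZVP, with a margin of 1.1 kcal/mol (how far that span reaches from its median); what the margin covers is the shift's spread among the counted steps, not the error of either level.

On this step: 23.6 kcal/mol less 6.6 kcal/mol gives 17.0 kcal/mol; at B3LYP-D3(BJ)/def2-TZVP the calculation gives 16.9 kcal/mol; the difference, 0.1 kcal/mol, is inside the margin.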